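Here is our step for today, and I want your eyes on the labels: `CS[C:5](=[S:1])[O:3][C@@H:2](C)[CH2:8]C(C)C>>CS[C:5]([SH:1])=[O:3].CC(C)/[CH:8]=[CH:2]/C`. The forecaster pictured S1 reaching over to pluck H8 from C8 with C2-O3 breaking in the same move. As drawn, from left to right, this step is a Chugaev elimination.

Before any calculation, read the drawing with me. H8 sits on C8 in the reactant and on S1 in the product, so H8-C8 breaks and H8-S1 is a new bond. C2-O3 breaks as well. C8-C2 rises to a double bond, O3-C5 rises to a double bond, and C5-S1 drops to a single bond. Walk round S1, H8, C8, C2, O3 and C5 and you have the reacting atoms, a ring of six atoms at the transition state.

How high a barrier would you guess from that alone? The forecaster reasoned that no ions or radicals would form along the way. It reasoned that the electrons would shift round the ring in a cycle. The forecaster compared this step with ordinary carboxylate esters and argued that its barrier should lie somewhat under theirs. S1 was thought to be a softer, larger and more willing acceptor of hydrogen. The forecaster assumed that the change at C5 from thione to carbonyl would be strongly downhill. It also thought that the methyl group on C2 and the isopropyl group on C8 should lower the barrier a little, since both would lend some stabilisation to a partial positive charge on C2. The forecaster concluded with a single figure for the barrier from all of this.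

And the shape of the saddle point? The forecaster reasoned that the carbon-oxygen bond should be well on its way to breaking before the hydrogen had fully moved, because the shift from thione to carbonyl would stabilise the leaving oxygen. It expected a clear stretch in C2-O3 and a stretch in H8-C8 as well, with H8 caught between C8 and the large sulfur. The forecaster pictured bonds partly broken and partly formed, and concluded that the transition state would sit centrally along the path.

Now open the calculation. The optimised reactant has an H8-C8 distance of 1.10 Å at the reactant end of the path and a C2-O3 distance of 1.46 Å. Go to the saddle point and look at the hydrogen on its carbon: here you find an H8-C8 distance of 1.22 Å at the transition state. The forecast of 1.35 Å for H8-C8 is 0.13 Å longer than the calculated value. Stay at that structure and turn to the oxygen, where the calculation has a C2-O3 distance of 2.16 Å. The forecast of 1.98 Å for C2-O3 is 0.18 Å shorter than the calculated value. What about the sulfur end of the hydrogen's journey? The saddle point has an H8-S1 distance of 1.86 Å, and the path closes with an H8-S1 distance of 1.35 Å at the product end of the path.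

Distances alone leave you guessing, so how far has each bond really come? The charges are IAO charges and the bond orders are of Wiberg's kind, in the IAO basis, at B3LYP-D3(BJ)/def2-SVP. The three bonds that form or break show a bond order of 0.28 for H8-S1 at the transition state, a bond order of 0.61 for H8-C8 and a bond order of 0.24 for C2-O3. The bond order of H8-C8 at the transition state, 0.61, is larger than that of C2-O3, 0.24. Round the rest of the ring you read a bond order of 1.31 for C8-C2 at the transition state, a bond order of 1.54 for O3-C5 and a bond order of 1.28 for C5-S1. For O3 the calculation has O3 with a charge of -0.31 e at the reactant end of the path and O3 with a charge of -0.45 e at the transition state.

Put those orders on a common scale. C2-O3 stands at 72% of its change in bond order. H8-C8 stands at 35% of its change in bond order. H8-S1 stands at 29% of its change in bond order. On average the three forming and breaking bonds stand at 45% of their change in bond order, and the calculation adds a synchronicity of 0.71 at the transition state. The path runs in one stage. The blind forecast that the transition state would be central holds: this is a central transition state.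

That leaves the climb itself. How high is it? Barriers are counted from the minimum at the reactant end of the path; unless something else is named they are given in electronic energy with zero-point energy, in the gas phase, at ωB97M-V/def2-TZVP//B3LYP-D3(BJ)/def2-SVP. Across the whole step the calculation has a 1.9 kcal/mol reaction energy in electronic energy with zero-point energy between the minima at the two ends of the path at ωB97M-V/def2-TZVP//B3LYP-D3(BJ)/def2-SVP in the gas phase. What does a surrounding continuum do to the saddle point? Going from the gas phase to the SMD (solvation model based on density) continuum model of toluene at B3LYP-D3(BJ)/def2-SVP, in electronic energy, lowers the barrier, counted from the reactant at its lowest located minimum, by 1.3 kcal/mol. For the other continuum model you meet here, going from the gas phase to the SMD (solvation model based on density) continuum model of acetonitrile at B3LYP-D3(BJ)/def2-SVP, in electronic energy, lowers the barrier, counted from the reactant at its lowest located minimum, by 2.7 kcal/mol. And what happens when you change the method on the same structures? With the saddle point and the minima on both sides kept as optimised at B3LYP-D3(BJ)/def2-SVP, the barrier in electronic energy with zero-point energy above the minimum at the reactant end of the path in the gas phase comes to 26.2 kcal/mol at B3LYP-D3(BJ)/def2-SVP, 26.5 kcal/mol at B3LYP/6-31G(d), 24.2 kcal/mol at B3LYP-D3(BJ)/def2-TZVP, 28.7 kcal/mol at PBE0-D3(BJ)/def2-SVP and 31.8 kcal/mol at ωB97M-V/def2-TZVP. The blind forecast of 33.0 kcal/mol for the barrier in electronic energy with zero-point energy above the minimum at the reactant end of the path at ωB97M-V/def2-TZVP//B3LYP-D3(BJ)/def2-SVP in the gas phase lies 1.2 kcal/mol over the calculated value and counts as a hit.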